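`[N-:6]=[N+:3]=[O:1].C[C:2](C)=[CH:8]C1OCCO1`

Let us begin at the board with the ring of five atoms in which the bonds change: O1, N3, N6, C8 and C2, in that order around the ring. Here is the step that builds it: `[N-:6]=[N+:3]=[O:1].C[C:2](C)=[CH:8]C1OCCO1>>C[C:2]1(C)[O:1][N:3]=[N:6][C@H:8]1C1OCCO1`. The step drawn here, read from left to right, is a 1,3-dipolar cycloaddition of nitrous oxide to an alkene.

On the left, nitrous oxide is a chain of three atoms, with O1 at one end, N6 at the other and N3 in the middle. N3 carries the formal positive charge and N6 the formal negative one. The alkene has its double bond between C2 and C8. C2 bears two methyl groups; C8 bears one hydrogen and the ring with two oxygen atoms, which the drawing leaves untouched. Reading across the arrow, two bonds form, O1-C2 and N6-C8. C2-C8 drops to a single bond, and O1-N3 drops to a single bond as well. The product is a ring of five atoms, with O1 on C2, N6 on C8 and a double bond between N3 and N6.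

Between these two sides lies a saddle point, and we say "the barrier" as if that were a single number. How high is it? Counted from where, and in which kind of energy? And what becomes of the height if we keep the structures and change only the method?

Let us fix our terms: unless something else is named, barriers are counted from the separated molecules and given in electronic energy, in the gas phase, at ωB97M-V/def2-TZVP//B3LYP-D3(BJ)/def2-SVP. The saddle point has a barrier of 26.1 kcal/mol in electronic energy above the separated molecules at ωB97M-V/def2-TZVP//B3LYP-D3(BJ)/def2-SVP in the gas phase.

Now we hold the structures still and change only the method. Keeping the structures of the saddle point and of the minima on both sides as B3LYP-D3(BJ)/def2-SVP gave them, the barrier in electronic energy above the separated molecules in the gas phase is 20.4 kcal/mol at B3LYP-D3(BJ)/def2-SVP, 24.1 kcal/mol at M06-2X/6-31G(d), 21.5 kcal/mol at PBE0-D3(BJ)/def2-SVP, 25.3 kcal/mol at ωB97X-D/def2-SVP and 26.1 kcal/mol at ωB97M-V/def2-TZVP. Let us take two of these against the method that made the geometries. Set against B3LYP-D3(BJ)/def2-SVP, M06-2X/6-31G(d)//B3LYP-D3(BJ)/def2-SVP raises the barrier, counted from the separated molecules, by 3.7 kcal/mol; both barriers are in electronic energy in the gas phase. Likewise, set against B3LYP-D3(BJ)/def2-SVP, ωB97X-D/def2-SVP//B3LYP-D3(BJ)/def2-SVP raises the barrier, counted from the separated molecules, by 4.9 kcal/mol; both barriers are in electronic energy in the gas phase.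

Where does the step lead? The step has a reaction energy of -5.1 kcal/mol in electronic energy between the minima at the two ends of the path at B3LYP-D3(BJ)/def2-SVP in the gas phase. It has a reaction energy of -11.0 kcal/mol in electronic energy between the minima at the two ends of the path at ωB97M-V/def2-TZVP//B3LYP-D3(BJ)/def2-SVP in the gas phase.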